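`Fc1ccc([C:8]#[N+:4][O-:3])cc1.CO[C:5]#[C:9]C`

Student: If a paper quotes one barrier for this cycloaddition, how much does that number depend on the level that was chosen?

Tutor: Let us start with the bonds. Two new bonds are made: C8-C9 forms between the carbon of the nitrile oxide and the methyl-bearing carbon of the alkyne, and O3-C5 forms between the terminal oxygen and the carbon that carries the methoxy group. No bond is broken outright. In the drawn structures C8-N4 drops to a double bond, and C9-C5 drops to a double bond as well. The two reactants are `Fc1ccc([C:8]#[N+:4][O-:3])cc1` and `CO[C:5]#[C:9]C`, and what comes out is `CO[c:5]1[o:3][n:4][c:8](-c2ccc(F)cc2)[c:9]1C`, a five-membered ring that holds O3, N4, C8, C9 and C5, with the fluorophenyl group on C8, the methyl group on C9 and the methoxy group on C5. At the saddle point the reacting atoms form a ring of five atoms.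

Now the point about method. The saddle point and the minima on both sides of it were optimised once, at B3LYP-D3(BJ)/def2-SVP in the gas phase. Each other level is a single-point energy on those same structures. Two questions are open. How high is the climb at the geometry's own level? And what does each other level make of it?

A convention comes before any energy: what follows is electronic energy at B3LYP-D3(BJ)/def2-SVP in the gas phase wherever nothing else is named, with each barrier counted from the complex of the two partners. On that footing the optimised structures yield a barrier in electronic energy above the complex of the two partners at B3LYP-D3(BJ)/def2-SVP in the gas phase that comes to 19.0 kcal/mol. The ring closure then ends with a reaction energy in electronic energy between the minima at the two ends of the path at B3LYP-D3(BJ)/def2-SVP in the gas phase that comes to -80.0 kcal/mol.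

I take the remaining levels by name, starting with the one nearest in name to the geometry's own. There the single points deliver a barrier in electronic energy above the complex of the two partners at B3LYP/6-31G(d)//B3LYP-D3(BJ)/def2-SVP in the gas phase that comes to 18.2 kcal/mol. Set against the home level, in electronic energy in the gas phase, the change from B3LYP-D3(BJ)/def2-SVP to B3LYP/6-31G(d)//B3LYP-D3(BJ)/def2-SVP moves the barrier, counted from the complex of the two partners, by 0.7 kcal/mol, which counts as about the same.

Next come the three levels whose names begin alike, one basis set after another. With the basis set of the geometry itself, in electronic energy in the gas phase, the change from B3LYP-D3(BJ)/def2-SVP to ωB97X-D/def2-SVP//B3LYP-D3(BJ)/def2-SVP raises the barrier, counted from the complex of the two partners, by 3.4 kcal/mol. The second of the three has a barrier in electronic energy above the complex of the two partners at ωB97X-D/6-311+G(d,p)//B3LYP-D3(BJ)/def2-SVP in the gas phase that comes to 22.5 kcal/mol. For the third, in electronic energy in the gas phase, the change from B3LYP-D3(BJ)/def2-SVP to ωB97X-D/def2-TZVP//B3LYP-D3(BJ)/def2-SVP raises the barrier, counted from the complex of the two partners, by 4.5 kcal/mol.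

One level is left, and for it the same structures carry a barrier in electronic energy above the complex of the two partners at M06-2X/def2-TZVP//B3LYP-D3(BJ)/def2-SVP in the gas phase that comes to 24.3 kcal/mol. Its reaction energy is worth a look too: the calculation finds a reaction energy in electronic energy between the minima at the two ends of the path at M06-2X/def2-TZVP//B3LYP-D3(BJ)/def2-SVP in the gas phase that comes to -81.6 kcal/mol. As for your question about the quoted barrier, in electronic energy in the gas phase, the change from B3LYP-D3(BJ)/def2-SVP to M06-2X/def2-TZVP//B3LYP-D3(BJ)/def2-SVP raises the barrier, counted from the complex of the two partners, by 5.3 kcal/mol.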